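The reaction `C[C@H:6](c1ncco1)[OH:4].FC[CH:3]=[O:2]>>C[C:6](c1ncco1)=[O:4].FC[CH2:3][OH:2]` asks for two bonds to break, H6-C6 and O4-H4, and two to form, H6-C3 and H4-O2. The step drawn here, read from left to right, is an uncatalysed transfer of two hydrogens from an alcohol to a carbonyl group. In the alcohol `C[C@@H:6]([OH:4])c1ncco1`, C6 carries a methyl group, a five-membered ring, O4 and H6; in `[O:2]=[CH:3]CF`, C3 carries the fluoromethyl group and is double-bonded to O2. C6-O4 rises to a double bond in `CC(=O)c1ncco1`, and C3-O2 drops to a single bond in `OCCF`.

The saddle point and the minima on both sides were optimised at B3LYP-D3(BJ)/def2-SVP in gas phase, and each further level is a single point on those geometries. How high is the barrier at the level of the geometry, and what is the energy of the whole step? How far do these two numbers differ from level to level?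

What follows is electronic energy at B3LYP-D3(BJ)/def2-SVP in the gas phase, with each barrier counted from the separated molecules, wherever nothing else is named. The calculation gives a barrier of 16.1 kcal/mol at B3LYP-D3(BJ)/def2-SVP in the gas phase, in electronic energy, above the separated molecules. For the whole step it has a -7.1 kcal/mol reaction energy at B3LYP-D3(BJ)/def2-SVP in the gas phase, in electronic energy, between the separate, relaxed molecules of the two sides.

The first single point yields a barrier of 24.7 kcal/mol at B3LYP/6-31G(d)//B3LYP-D3(BJ)/def2-SVP in the gas phase, in electronic energy, above the separated molecules. Its computed counterpart for the whole step is a -8.4 kcal/mol reaction energy at B3LYP/6-31G(d)//B3LYP-D3(BJ)/def2-SVP in the gas phase, in electronic energy, between the separate, relaxed molecules of the two sides. With B3LYP-D3(BJ)/def2-SVP as the reference, B3LYP/6-31G(d)//B3LYP-D3(BJ)/def2-SVP gives a barrier, counted from the separated molecules, that is 8.6 kcal/mol higher, in electronic energy in the gas phase.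

The second single point uses the basis set of the first and a different functional, and it yields a barrier of 23.5 kcal/mol at M06-2X/6-31G(d)//B3LYP-D3(BJ)/def2-SVP in the gas phase, in electronic energy, above the separated molecules. The whole step there comes out with a -6.7 kcal/mol reaction energy at M06-2X/6-31G(d)//B3LYP-D3(BJ)/def2-SVP in the gas phase, in electronic energy, between the separate, relaxed molecules of the two sides. With B3LYP-D3(BJ)/def2-SVP as the reference, M06-2X/6-31G(d)//B3LYP-D3(BJ)/def2-SVP gives a barrier, counted from the separated molecules, that is 7.4 kcal/mol higher, in electronic energy in the gas phase.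

The third single point uses the basis set of the geometry's own level. Its result for the saddle point is a barrier of 14.7 kcal/mol at PBE0-D3(BJ)/def2-SVP//B3LYP-D3(BJ)/def2-SVP in the gas phase, in electronic energy, above the separated molecules, and for the whole step it is a -6.7 kcal/mol reaction energy at PBE0-D3(BJ)/def2-SVP//B3LYP-D3(BJ)/def2-SVP in the gas phase, in electronic energy, between the separate, relaxed molecules of the two sides. With B3LYP-D3(BJ)/def2-SVP as the reference, PBE0-D3(BJ)/def2-SVP//B3LYP-D3(BJ)/def2-SVP gives a barrier, counted from the separated molecules, that is 1.4 kcal/mol lower, in electronic energy in the gas phase.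

The last two single points share one functional and differ in basis set. The first of this pair yields a barrier of 26.0 kcal/mol at ωB97X-D/6-311+G(d,p)//B3LYP-D3(BJ)/def2-SVP in the gas phase, in electronic energy, above the separated molecules, along with a -6.3 kcal/mol reaction energy at ωB97X-D/6-311+G(d,p)//B3LYP-D3(BJ)/def2-SVP in the gas phase, in electronic energy, between the separate, relaxed molecules of the two sides. With B3LYP-D3(BJ)/def2-SVP as the reference, ωB97X-D/6-311+G(d,p)//B3LYP-D3(BJ)/def2-SVP gives a barrier, counted from the separated molecules, that is 9.9 kcal/mol higher, in electronic energy in the gas phase. The second of the pair yields a barrier of 26.3 kcal/mol at ωB97X-D/def2-TZVP//B3LYP-D3(BJ)/def2-SVP in the gas phase, in electronic energy, above the separated molecules, along with a -6.1 kcal/mol reaction energy at ωB97X-D/def2-TZVP//B3LYP-D3(BJ)/def2-SVP in the gas phase, in electronic energy, between the separate, relaxed molecules of the two sides. With B3LYP-D3(BJ)/def2-SVP as the reference, ωB97X-D/def2-TZVP//B3LYP-D3(BJ)/def2-SVP gives a barrier, counted from the separated molecules, that is 10.2 kcal/mol higher, in electronic energy in the gas phase.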